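Start with the groups on the reacting atoms, and keep the reaction in view: `CC(=O)[N-:7]/[N+:8](C)=[N:9]/C.C/[CH:4]=[CH:1]/OC(F)(F)F>>CC(=O)[N:7]1[N:8](C)[N:9](C)[C@H:4](C)[C@H:1]1OC(F)(F)F`. As drawn, from left to right, this step is a 1,3-dipolar cycloaddition of an azimine to an alkene. What sits on the nitrogen chain? N7 carries an acetyl group and the formal negative charge, N8 carries a methyl group and the formal positive charge, and N9 carries a methyl group. N8 and N9 are joined by a double bond, and N7 is joined to N8 by a single bond. And the alkene? Its two carbons, C4 and C1, each hold one hydrogen. C4 bears a methyl group, and C1 bears a trifluoromethoxy group through its oxygen; you see these two groups drawn trans across the double bond. Which atoms meet? N7 and N9, the two ends of the nitrogen chain, bond to the two alkene carbons: N9-C4 forms, and N7-C1 forms. You can now pair the groups: the nitrogen with the acetyl group bonds to the carbon with the trifluoromethoxy group, and the nitrogen with the methyl group bonds to the carbon with the methyl group. N9-N8 drops to a single bond, and C4-C1 drops to a single bond. What do you have in the product? A five-membered ring, drawn in the order N7, N8, N9, C4, C1, with no formal charge on any atom, and with C4 and C1 as stereocentres. The zero of every barrier is the separated molecules; the barriers told here are electronic energies, all at B3LYP-D3(BJ)/def2-SVP; a solvent model enters by single points alone, on the geometries optimised in the gas phase. For this step a barrier of 4.8 kcal/mol in a conductor-like polarizable continuum model of acetonitrile stands beside one of 4.1 kcal/mol in the SMD (solvation model based on density) continuum model of acetonitrile, and the shift is -0.7 kcal/mol. Among the steps counted for the class, 224 in all, the shift of the barrier has -0.7 kcal/mol as its median and -1.2 kcal/mol to -0.3 kcal/mol as the span of eight in ten; this step, itself counted, lies within that span. If a further step of this class is in question, the barrier in the SMD model of acetonitrile is estimated as the one in the conductor-like model of acetonitrile less 0.7 kcal/mol; the margin on that is 0.5 kcal/mol (so far does the span reach from its median); what the margin covers is the shift's spread among the counted steps, not a model's error; at 0.5 kcal/mol the margin is over half of the median's 0.7 kcal/mol: the rule says which way the barrier shifts rather than how far. Put to this step, the rule gives 4.8 kcal/mol less 0.7 kcal/mol, or 4.1 kcal/mol: to the tenth the barrier computed in the SMD model of acetonitrile; with nothing taken off the gap would be 0.7 kcal/mol. On the same geometries the more reliable ωB97M-V/def2-TZVP puts this step's gas-phase barrier 8.0 kcal/mol higher than B3LYP-D3(BJ)/def2-SVP does.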